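Notes to self, starting at the reactant end of the path, with every bond still as drawn. The molecule is `C=C(F)CCC(=C)F`, and with labels it is `F[C:4](=[CH2:1])[CH2:8][CH2:6][C:2](F)=[CH2:3]`. Reading the chain off the labels: C1 is a terminal methylene, double-bonded to C4. C4 carries a fluorine and is joined to the methylene C8. C8 is joined to the methylene C6, C6 goes on to C2, and C2 carries the other fluorine and is double-bonded to the terminal methylene C3. So there are two fluoroalkene units, linked through the single bond in the middle of the chain.

The product is `F[C:4]([CH2:1][CH2:3][C:2](F)=[CH2:6])=[CH2:8]`. Without labels it is the same molecule as the reactant, so the reaction turns the compound into itself with the carbons reshuffled. Whole thing: `F[C:4](=[CH2:1])[CH2:8][CH2:6][C:2](F)=[CH2:3]>>F[C:4]([CH2:1][CH2:3][C:2](F)=[CH2:6])=[CH2:8]`.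

Bookkeeping from the drawings. C1-C3 forms, joining the two terminal methylene carbons. C8-C6 breaks, which is the link in the middle. C4-C8 rises to a double bond, and C6-C2 rises to a double bond. C1-C4 drops to a single bond, and C2-C3 drops to a single bond. Six bonds change, and the six carbons involved make up the ring of the transition state; the calculation has that six-membered ring as a boat. The fluorines stay on C4 and C2 throughout.

Questions to carry along the path. How high is the barrier? Where on the path does the transition state lie? Do the six bond changes run in one go, or is there a pause somewhere? What do the forming and the breaking bond look like on the way up and near the product end?

Conventions before any numbers: barriers are counted from the minimum at the reactant end of the path; unless something else is named they are given in electronic energy, in the gas phase, at B3LYP-D3(BJ)/def2-SVP. Also, the charges are IAO charges and the bond orders are of Wiberg's kind, in the IAO basis.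

First stop is on the climb, and the things to look at are the distance between the two terminal carbons and the state of the central link: at 24% of the stretch of the path in which the bonds change the electronic energy at B3LYP-D3(BJ)/def2-SVP in the gas phase is 31.4 kcal/mol above the minimum at the reactant end of the path, with C1-C3 at 2.41 Å (bond order 0.14), C8-C6 at 1.87 Å (0.78).

Next, the location of the top. On this path the transition state comes at 50% of the stretch of the path in which the bonds change, and judged by how far the bond changes have come, the transition state is central.

How high is it there? The calculation gives a barrier of 40.5 kcal/mol in electronic energy above the minimum at the reactant end of the path at B3LYP-D3(BJ)/def2-SVP in the gas phase. Single-point energies on the same geometries give a barrier of 46.2 kcal/mol in electronic energy above the minimum at the reactant end of the path at ωB97M-V/def2-TZVP//B3LYP-D3(BJ)/def2-SVP in the gas phase.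

On the question of a pause, along the path the bonds change in one stage. For the two sigma bonds individually, C8-C6 is half changed at 46% of the stretch of the path in which the bonds change, and C1-C3 is half changed at 54% of that stretch.

Last stop is near the product end. Same two things to check as at the first stop, the bond between the former terminal carbons and the gap where the central link used to be: at 96% of the stretch of the path in which the bonds change the electronic energy at B3LYP-D3(BJ)/def2-SVP in the gas phase is 19.6 kcal/mol above the minimum at the reactant end of the path, with C1-C3 at 1.66 Å (bond order 0.91), C8-C6 at 2.60 Å (0.05).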